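`COC(=O)C[N+:5](=[CH2:8])[O-:4].COC(=O)C[C:2]#[CH:9]`

Study note: nitrone plus terminal alkyne, one group changed.

The nitrone `[CH2:8]=[N+:5]([O-:4])CC(=O)OC` is common to both members. Its N5 carries the ester-bearing methylene arm, C8 is a bare methylene end, and O4 is the formally negative oxygen. The alkyne partner is terminal: C9 carries hydrogen and C2 carries the group that varies. In the (methoxycarbonyl)methyl member the alkyne is `C#CCC(=O)OC`, and in the oxazol-2-yl member it is `C#Cc1ncco1`.

The (methoxycarbonyl)methyl member as drawn: `COC(=O)C[N+:5](=[CH2:8])[O-:4].COC(=O)C[C:2]#[CH:9]>>COC(=O)C[N:5]1[CH2:8][C:2](CC(=O)OC)=[CH:9][O:4]1`. The oxazol-2-yl member as drawn: `COC(=O)C[N+:5](=[CH2:8])[O-:4].c1coc([C:2]#[CH:9])n1>>COC(=O)C[N:5]1[CH2:8][C:2](c2ncco2)=[CH:9][O:4]1`.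

Reading the drawings, C8-C2 forms and O4-C9 forms, which closes a ring of five atoms. C8-N5 drops to a single bond, and the triple bond C2-C9 ends up as a double bond. The formal charges on N5 and O4 are gone in the product. The varied group sits directly on C2, an atom that gains a bond. In the (methoxycarbonyl)methyl member, a saturated carbon stands between the ester and C2. In the oxazol-2-yl member, the ring is bonded to C2 directly, through the ring carbon between its nitrogen and its oxygen.

The forecaster reasoned that a saturated carbon would insulate the ester from the triple bond. It reasoned that this alkyne would behave like a simple alkyl-substituted one. The forecaster expected the oxazol-2-yl ring to lower the alkyne's acceptor orbital through full conjugation with the triple bond. It reasoned that the nitrone's filled orbital would then interact more strongly and that the ring would stabilize the forming bond at C2. The forecaster concluded that the oxazol-2-yl member would have the lower barrier, and it guessed a size for the gap.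

Energies are given in electronic energy at ωB97M-V/def2-TZVP//B3LYP-D3(BJ)/def2-SVP in the gas phase and a barrier is counted from the separated molecules, unless something else is named. The blind forecast that the oxazol-2-yl member would have the lower barrier holds: the barrier in electronic energy above the separated molecules at ωB97M-V/def2-TZVP//B3LYP-D3(BJ)/def2-SVP in the gas phase for the (methoxycarbonyl)methyl member, 9.6 kcal/mol, is higher than that for the oxazol-2-yl member, 7.3 kcal/mol. On the size of the gap: the blind forecast of 2.5 kcal/mol for the gap by which the oxazol-2-yl member would lie below the other, both barriers taken in electronic energy above the separated molecules at ωB97M-V/def2-TZVP//B3LYP-D3(BJ)/def2-SVP in the gas phase, came out 0.2 kcal/mol too large, which counts as a hit.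

The one line to keep on the change at C2: the barrier in electronic energy above the separated molecules at ωB97M-V/def2-TZVP//B3LYP-D3(BJ)/def2-SVP in the gas phase of the oxazol-2-yl member lies 2.3 kcal/mol below that of the (methoxycarbonyl)methyl member.

Now the transition states. The bond orders are of Wiberg's kind, in the IAO basis, at B3LYP-D3(BJ)/def2-SVP. The group sits on C2, and the bond to ask about next is C8-C2, then O4-C9. At the transition state of the (methoxycarbonyl)methyl member, C8-C2 and O4-C9 are about equally far along. At the transition state of the oxazol-2-yl member, O4-C9 and C8-C2 are about equally far along. The transition state is early in both members. Across the pair, the two members are about the same in the mean share of their change in bond order that the two forming bonds have made, the share of its change in bond order that C8-C2 has made, the share of its change in bond order that O4-C9 has made and the synchronicity, all at the transition state.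

Then the end of the step, the ring products `COC(=O)CC1=CON(CC(=O)OC)C1` and `COC(=O)CN1CC(c2ncco2)=CO1`. For these two, the reaction energy in electronic energy between the separate, relaxed molecules of the two sides at ωB97M-V/def2-TZVP//B3LYP-D3(BJ)/def2-SVP in the gas phase for the oxazol-2-yl member, -59.3 kcal/mol, is lower than that for the (methoxycarbonyl)methyl member, -55.5 kcal/mol.

Finally, a second pair of barriers: the barrier in electronic energy above the separated molecules at B3LYP-D3(BJ)/def2-SVP in the gas phase for the (methoxycarbonyl)methyl member, 2.8 kcal/mol, is higher than that for the oxazol-2-yl member, 1.3 kcal/mol.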